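`C[N:8](C)[CH3:9].N/[CH:1]=[N:7]\O`

I have to make two bonds, N8-C1 and C9-N7, and break one, C9-N8, in `C[N:8](C)[CH3:9].N/[CH:1]=[N:7]\O>>C[N:8](C)[C@H:1](N)[N:7](O)[CH3:9]`. C1-N7 drops to a single bond. I read the left side. The amine has three methyl groups on N8, and C9 is one of them. The other molecule has C1 with an amino group and a hydrogen, doubly bonded to N7, and N7 bears a hydroxyl group. Now the right side. C1 carries the amino group, a hydrogen, N8 and N7. N7 carries the hydroxyl group, C1 and C9. N8 keeps two methyl groups and holds C1 in place of C9. So C9 moves from one nitrogen to the other. Four atoms do the work: N8, C1, N7 and C9. I write them in a loop: N8 to C1, C1 to N7, N7 to C9, C9 back to N8. N8-C1 and C9-N7 stand opposite each other in that loop, and so do C1-N7 and C9-N8. The reacting atoms form a ring of four atoms at the transition state. I want three things from the path: the sequence of the bonds, the place of the transition state and the height of the climb.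

I fix my terms now. The level is B3LYP-D3(BJ)/def2-SVP in the gas phase and the energies are given in electronic energy, unless something else is named; a barrier is counted from the complex of the two partners. The bond orders are of Wiberg's kind, in the IAO basis and the charges are IAO charges.

I start with N8 and C1, keeping C9 and N7 in view. 2% into the stretch of the path in which the bonds change, the electronic energy at B3LYP-D3(BJ)/def2-SVP in the gas phase stands at 21.0 kcal/mol above the complex of the two partners; N8-C1 is 2.14 Å long (bond order 0.16), C9-N7 is 2.80 Å long (0.00), C9-N8 is 1.45 Å long (1.00).

Next comes the sequence. Do the three bonds change together or one after the other? Along the path N8-C1 changes before C9-N7, and along the path C9-N8 lags behind N8-C1. At what point does each of them reach the middle of its change? N8-C1 reaches half of its change at 29% of the stretch of the path in which the bonds change; C9-N7 reaches half of its change at 66% of that stretch; C9-N8 reaches half of its change at 59% of that stretch. The path has a single stage.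

Where does the transition state lie? The transition state comes at 60% of the stretch of the path in which the bonds change. Judged by how far the bond changes have come at the transition state, 60% on average (under 40% early, over 60% late), the transition state is central; the per cent of the stretch says where it lies on the way, which is another measure. How does N8-C1 stand there against C9-N7 and C9-N8? At the transition state, N8-C1 is further along than C9-N7, and at the transition state, N8-C1 is further along than C9-N8. How high is the climb? The calculation finds a barrier in electronic energy above the complex of the two partners at B3LYP-D3(BJ)/def2-SVP in the gas phase that comes to 81.8 kcal/mol. Beside it stands a barrier in electronic energy above the complex of the two partners at ωB97M-V/def2-TZVP//B3LYP-D3(BJ)/def2-SVP in the gas phase that comes to 83.4 kcal/mol.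

Then I turn to C9 and the two nitrogens, N7 and N8. 98% into the stretch of the path in which the bonds change, the electronic energy at B3LYP-D3(BJ)/def2-SVP in the gas phase stands at 39.4 kcal/mol above the complex of the two partners; N8-C1 is 1.44 Å long (bond order 0.98), C9-N7 is 1.76 Å long (0.90), C9-N8 is 2.43 Å long (0.03). At 98% of that stretch the path is not yet at its end: the energy there lies 37.0 kcal/mol above the minimum at the product end of the path. The step carries a 2.4 kcal/mol reaction energy in electronic energy between the minima at the two ends of the path at B3LYP-D3(BJ)/def2-SVP in the gas phase.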